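How far does the barrier of one cycloaddition move when we change a group that stands outside the ring being built? Let us put the reaction on the board, in its methoxycarbonyloxy member: `CC[N+:4](=[CH2:1])[O-:9].COC(=O)OC[C:5]#[CH:7]>>CC[N:4]1[CH2:1][CH:7]=[C:5](COC(=O)OC)[O:9]1`.

On the left we have the nitrone `[CH2:1]=[N+:4]([O-:9])CC`, and we read it atom by atom. C1 is its methylene end, N4 carries the ethyl group and a formal plus charge, and O9 carries the formal minus charge. Beside it stands the terminal alkyne `[CH:7]#[C:5]COC(=O)OC`, with C7 as the carbon at the tip and C5 as the inner carbon. Two bonds form, C1-C7 and O9-C5. C1-N4 drops to a single bond, and the triple bond C7-C5 drops to a double bond. At the transition state the reacting atoms form a ring of five atoms. The product `CC[N:4]1[CH2:1][CH:7]=[C:5](COC(=O)OC)[O:9]1` carries that ring closed, with N4, C1, C7, C5 and O9 in turn.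

All four members share this nitrone and these bond changes. What differs lies on the alkyne alone. C5 carries a methylene, and that methylene carries the varied group, whose attached atom stands two bonds away from C5 and outside the closing ring. The methoxycarbonyloxy group is already on the board. The oxazol-2-yl member brings the alkyne `C#CCc1ncco1`, the 3-furyl member brings `C#CCc1ccoc1`, and the ethoxy member brings `C#CCOCC`.

Let us sort them as drawn. In the methoxycarbonyloxy and ethoxy groups an oxygen is bonded to the methylene, and that oxygen carries a carbonyl carbon in the one and an ethyl group in the other. In the oxazol-2-yl and 3-furyl groups a carbon of a five-membered ring is bonded to the methylene. That ring carbon stands between the ring oxygen and the ring nitrogen in the oxazol-2-yl group, and between two ring carbons in the 3-furyl group.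

We now have two questions on the board. How high does each barrier stand, and does our sorting by oxygen and ring carbon show up in those heights? And which other computed quantity moves from member to member along with them?

At this point we agree that unless something else is named, an energy here is an electronic energy at ωB97M-V/def2-TZVP on geometries from B3LYP-D3(BJ)/def2-SVP in the gas phase, and a barrier is counted from the separated molecules. Across our two groups, the barrier in electronic energy above the separated molecules at ωB97M-V/def2-TZVP//B3LYP-D3(BJ)/def2-SVP in the gas phase for the oxazol-2-yl member, 11.5 kcal/mol, is higher than that for the methoxycarbonyloxy member, 9.6 kcal/mol. The two groups bound through a ring carbon come next, and the barrier in electronic energy above the separated molecules at ωB97M-V/def2-TZVP//B3LYP-D3(BJ)/def2-SVP in the gas phase for the oxazol-2-yl member, 11.5 kcal/mol, and that for the 3-furyl member, 11.3 kcal/mol, are about the same. Across our two groups once more, the barrier in electronic energy above the separated molecules at ωB97M-V/def2-TZVP//B3LYP-D3(BJ)/def2-SVP in the gas phase for the 3-furyl member, 11.3 kcal/mol, is lower than that for the ethoxy member, 12.5 kcal/mol. The four members span a range of 2.9 kcal/mol between the lowest and the highest value of the barrier in electronic energy above the separated molecules at ωB97M-V/def2-TZVP//B3LYP-D3(BJ)/def2-SVP in the gas phase in the series.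

We take the other quantities one at a time, and the reaction energy comes next. On the board we write a reaction energy of -52.7 kcal/mol in electronic energy between the separate, relaxed molecules of the two sides at ωB97M-V/def2-TZVP//B3LYP-D3(BJ)/def2-SVP in the gas phase for the methoxycarbonyloxy member. Next to it stands a reaction energy of -52.2 kcal/mol in electronic energy between the separate, relaxed molecules of the two sides at ωB97M-V/def2-TZVP//B3LYP-D3(BJ)/def2-SVP in the gas phase for the oxazol-2-yl member. Then we have a reaction energy of -52.4 kcal/mol in electronic energy between the separate, relaxed molecules of the two sides at ωB97M-V/def2-TZVP//B3LYP-D3(BJ)/def2-SVP in the gas phase for the 3-furyl member. The list ends with a reaction energy of -51.3 kcal/mol in electronic energy between the separate, relaxed molecules of the two sides at ωB97M-V/def2-TZVP//B3LYP-D3(BJ)/def2-SVP in the gas phase for the ethoxy member.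

Now we turn to the saddle point itself. By bond order is meant the Wiberg bond order in the IAO basis, by charge the IAO charge, at B3LYP-D3(BJ)/def2-SVP. Where on the path do the four saddle points stand? The transition state is early in all four members.

How far has each of the two new bonds come there? In the drawing we started from, C1-C7 stands at 36% of its change in bond order at the transition state of the methoxycarbonyloxy member, and O9-C5 stands at 27% of its change in bond order. Turning to the ring carbon groups, C1-C7 stands at 35% of its change in bond order at the transition state of the oxazol-2-yl member, and O9-C5 stands at 28% of its change in bond order. Alongside that, C1-C7 stands at 36% of its change in bond order at the transition state of the 3-furyl member, and O9-C5 stands at 27% of its change in bond order. For the remaining alkyne, C1-C7 stands at 37% of its change in bond order at the transition state of the ethoxy member, and O9-C5 stands at 26% of its change in bond order.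

One quantity remains for us, the charge on the atom that carries the methylene and its varied group. What does the saddle point put on C5 from member to member? Here we find a charge of 0.01 e on C5 at the transition state of the methoxycarbonyloxy member and a charge of 0.03 e on C5 at the transition state of the oxazol-2-yl member. Beside these stand a charge of 0.03 e on C5 at the transition state of the 3-furyl member and a charge of 0.01 e on C5 at the transition state of the ethoxy member.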